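`O=[C:2]1[NH:7][CH:8]=[CH:4][C@@H:3]1[CH3:6]`

A: Start with the bonds. C6-C2 forms, while C6-C3 breaks and N7-C2 breaks. The methyl carbon C6 leaves the ring carbon C3 and ends on the carbonyl carbon C2, and the lactam ring opens at its amide bond.

B: Show me both ends.

A: The reactant is `O=[C:2]1[NH:7][CH:8]=[CH:4][C@@H:3]1[CH3:6]`, a ring of five atoms holding C2, C3, C4, C8 and N7. The product is `[H]/[N:7]=[CH:8]/[CH:4]=[CH:3]\[C:2](=O)[CH3:6]`, an open chain with a methyl ketone at one end and an imine at the other.

B: And the chain between them?

A: C3-C4 rises to a double bond, C4-C8 drops to a single bond, and C8-N7 rises to a double bond. At the saddle point the reacting atoms form a ring of six atoms.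

B: Two bonds broken, one made, all in the same step. How high is the climb, and where was the saddle point located?

A: A convention comes with that: energies are given in electronic energy at B3LYP-D3(BJ)/def2-SVP in the gas phase, unless something else is named, and a barrier is counted from the minimum at the reactant end of the path. The saddle point and the minima on both sides were optimised there, and every other level is a single point on those geometries. The calculation gives a barrier in electronic energy above the minimum at the reactant end of the path at B3LYP-D3(BJ)/def2-SVP in the gas phase that comes to 61.9 kcal/mol.

B: And the far end of the path?

A: There the calculation gives a reaction energy of 32.1 kcal/mol in electronic energy between the minima at the two ends of the path at B3LYP-D3(BJ)/def2-SVP in the gas phase.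

B: How much of the barrier hangs on the dispersion term?

A: Leaving it out, the calculation gives a barrier in electronic energy above the minimum at the reactant end of the path at B3LYP/def2-SVP//B3LYP-D3(BJ)/def2-SVP in the gas phase that comes to 62.3 kcal/mol. As for the shift, at B3LYP-D3(BJ)/def2-SVP, in electronic energy, the D3(BJ) dispersion term moves the barrier, counted from the minimum at the reactant end of the path, by 0.5 kcal/mol, which counts as about the same.

B: Now change the level altogether. What does the next one give?

A: The calculation gives a barrier in electronic energy above the minimum at the reactant end of the path at M06-2X/def2-TZVP//B3LYP-D3(BJ)/def2-SVP in the gas phase that comes to 61.4 kcal/mol. Against the geometry's own level, in electronic energy in the gas phase, the change from B3LYP-D3(BJ)/def2-SVP to M06-2X/def2-TZVP//B3LYP-D3(BJ)/def2-SVP moves the barrier, counted from the minimum at the reactant end of the path, by 0.5 kcal/mol, which counts as about the same.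

B: Its reaction energy?

A: The calculation gives a reaction energy of 31.8 kcal/mol in electronic energy between the minima at the two ends of the path at M06-2X/def2-TZVP//B3LYP-D3(BJ)/def2-SVP in the gas phase.

B: One level remains. What barrier does it give?

A: The calculation gives a barrier in electronic energy above the minimum at the reactant end of the path at ωB97M-V/def2-TZVP//B3LYP-D3(BJ)/def2-SVP in the gas phase that comes to 62.2 kcal/mol.

B: With what reaction energy?

A: The calculation gives a reaction energy of 31.5 kcal/mol in electronic energy between the minima at the two ends of the path at ωB97M-V/def2-TZVP//B3LYP-D3(BJ)/def2-SVP in the gas phase.

B: And how does that barrier stand against the starting level?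

A: For this saddle point, in electronic energy in the gas phase, the change from B3LYP-D3(BJ)/def2-SVP to ωB97M-V/def2-TZVP//B3LYP-D3(BJ)/def2-SVP moves the barrier, counted from the minimum at the reactant end of the path, by 0.3 kcal/mol, which counts as about the same.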